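`O=[N+]([O-])c1cccc([C:1](=[O:4])[SiH3:6])c1>>O=[N+]([O-])c1cccc([C:1][O:4][SiH3:6])c1`

`CC(C)(C)[C:1](=[O:4])[SiH3:6]>>CC(C)(C)[C:1][O:4][SiH3:6]`

Each of the two reactions drawn here, read from left to right, is a 1,2-shift of silicon from carbon to oxygen in an acylsilane.

One change separates the two structures: the group on C1. The 3-nitrophenyl member has a benzene ring there, bonded to C1 through one ring carbon, with a nitro group meta to that carbon. The tert-butyl member has a quaternary carbon there, carrying three methyl groups. Everything else in the drawings is shared. In each reactant, C1 is double-bonded to O4 and singly bonded to Si6, and Si6 carries three hydrogens.

Bond changes, for both reactions at once: the Si6-O4 bond forms, the Si6-C1 bond breaks, and C1-O4 drops to a single bond. The three hydrogens stay on Si6, and the changed group has no bond change drawn inside it.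

Where the change sits, for my own reference: the group is attached directly to C1, an atom that loses its bond to Si6. The nitro group of the 3-nitrophenyl member stands further off, out on the ring.

Each product is a siloxycarbene. C1 is left with two bonds, one to the changed group and one to O4, and O4 links C1 to Si6.

Which barrier is the lower is said only for gaps over 1.0 kcal/mol; every barrier below is computed at B3LYP-D3(BJ)/def2-SVP in the gas phase; both members' barriers are counted from the reactant at its lowest located minimum; one set of geometries, from B3LYP-D3(BJ)/def2-SVP, serves both kinds of energy, and the harmonic frequencies come from there too; zero-point-corrected means that the zero-point energy of the harmonic vibrations is added to the electronic energy.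

The barriers in electronic energy are 36.3 kcal/mol for the 3-nitrophenyl member and 37.7 kcal/mol for the tert-butyl member: the 3-nitrophenyl member has the lower barrier, by 1.4 kcal/mol.

For the 3-nitrophenyl member the barrier in the zero-point-corrected energy is 35.8 kcal/mol, for the tert-butyl member it is 37.1 kcal/mol, a gap of 1.3 kcal/mol with the 3-nitrophenyl member as the lower.

The barriers move by -0.5 kcal/mol for the 3-nitrophenyl member and by -0.6 kcal/mol for the tert-butyl member between electronic energy and the zero-point-corrected energy; the gap between the two, counted as the tert-butyl member's barrier less the 3-nitrophenyl member's, changes from +1.4 kcal/mol to +1.3 kcal/mol, by 0.1 kcal/mol.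

Taking the counted pairs of the class together, 98 pairs of 80 reactions, the sizes of the moves have these medians: 1.0 kcal/mol for a barrier, 0.1 kcal/mol for a gap; for eight of ten gaps the move is 0.2 kcal/mol or less; of the 60 pairs whose gap is called in electronic energy, the order in the zero-point-corrected energy is the same in 59, the reverse in none and too close to call in 1; the count takes in this pair too.

For a further pair of this class, the gap in the zero-point-corrected energy is estimated as the gap in electronic energy, plus or minus 0.2 kcal/mol in eight cases of ten; against a gap's 0.1 kcal/mol, a barrier's own median move is 1.0 kcal/mol: twice as much or more; how true the harmonic treatment is lies outside these numbers.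

This pair's gap moves by 0.1 kcal/mol, within the allowance of 0.2 kcal/mol; the order of the two holds, with the 3-nitrophenyl member the lower in electronic energy as in the zero-point-corrected energy.

How often such an estimate holds was counted on some computed cases of the class; for further cases it may hold less often.

Outside that comparison, on the same geometries, the more reliable ωB97M-V/def2-TZVP gives electronic barriers of 29.4 kcal/mol for the 3-nitrophenyl member and 30.2 kcal/mol for the tert-butyl member.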